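`[CH2:4]=[CH:7]COc1c(cc(Oc2c(cc(-n3c(=O)[nH]c(=O)cn3)cc2C)Cl)c[c:3]1)S(=O)(N1CCN(C)CC1)=O`

How close do C3 and C4 have to come at the transition state of this step, and how high is the barrier there? Let us put the step on the board: `[CH2:4]=[CH:7]COc1c(cc(Oc2c(cc(-n3c(=O)[nH]c(=O)cn3)cc2C)Cl)c[c:3]1)S(=O)(N1CCN(C)CC1)=O>>C1N(C)CCN(C1)S(=O)(=O)c1c2[c:3]([CH2:4][CH:7]CO2)cc(c1)Oc1c(Cl)cc(cc1C)-n1ncc([nH]c1=O)=O`. The step is a closure of a six-membered ring by an aryl radical on an allyl group.

We read the left side together. C3 is a ring carbon that carries the unpaired electron and bears no hydrogen. One neighbour of C3 is a ring carbon with a hydrogen, and the other holds the oxygen of the allyl ether. The sulfonyl group sits on the ring carbon beyond that oxygen-bearing one, and the aryloxy group sits one ring carbon away on the opposite side of C3. The ether oxygen carries a methylene group, then comes C7, then the terminal C4, with C4-C7 drawn as a double bond.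

On the right side, C4-C3 forms and C4-C7 turns into a single bond. In the product the unpaired electron sits on C7. The new ring holds six members, and the ether oxygen is one of them.

So we have two bonds to watch. At the transition state, how long is the forming bond, and how long is the alkene bond? The calculation shows C4-C3 at 2.33 Å in the transition state and C4-C7 at 1.35 Å at the transition state. Beside that picture we set C4-C7 at 1.32 Å at the start of the path. On the other side of the board we write C4-C3 at 1.51 Å at the end of the path and C4-C7 at 1.49 Å at the product end of the path.

Now for the energies. Here, gas-phase electronic energy is meant, counted from the starting minimum. The source of both geometries and energies is OrbMol v2, a neural network potential.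

How high is the climb to that structure? The calculation puts the step at a barrier of 3.9 kcal/mol. And where does the step arrive? Our last line on the board is a reaction energy of -40.5 kcal/mol from one end of the path to the other. The path was traced from a single starting conformer. The potential approximates ωB97M-V/def2-TZVPD.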